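`COc1ccc(/[CH:1]=[CH:5]/[CH2:8][O:9][C:6](C(Cl)(Cl)Cl)=[NH:7])cc1`

At the saddle point of this step the reacting atoms form a ring of six atoms, a chair, running from C1 through C5, C8, O9, C6 and N7 and back to C1, and the reaction as drawn is `COc1ccc(/[CH:1]=[CH:5]/[CH2:8][O:9][C:6](C(Cl)(Cl)Cl)=[NH:7])cc1>>COc1ccc([C@@H:1]([CH:5]=[CH2:8])[NH:7][C:6](C(Cl)(Cl)Cl)=[O:9])cc1`. The step drawn here, read from left to right, is a [3,3]-sigmatropic rearrangement of an allylic imidate to an amide (the Overman type).

Left of the arrow stands an open chain. C1 carries a para-methoxyphenyl group and one hydrogen, and a double bond, drawn trans, joins it to C5. C5 bears one hydrogen and is joined by a single bond to the methylene carbon C8. C8 is bonded to O9, O9 is bonded to C6, and C6 has a double bond to N7, which bears one hydrogen. C6 also carries the trichloromethyl group, so the reactant is a trichloroacetimidate.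

Right of the arrow stands a trichloroacetamide. C1 is now bonded to the para-methoxyphenyl group, one hydrogen, N7 and C5, and it is drawn as a single stereocentre of defined configuration. C5 and C8 make up a vinyl group on C1, with C8 as its methylene end. N7 keeps its hydrogen and sits between C1 and C6. O9 is now a carbonyl oxygen on C6, and the trichloromethyl group stays where it was.

Reading across the arrow gives the bond changes. The new bond N7-C1 forms, at the benzylic carbon that carries the aryl group. The bond O9-C8 breaks, at the methylene carbon, which has only hydrogens besides. That leaves four bonds in the ring that change order. C6-O9 rises to a double bond, and N7-C6 drops to a single bond, both at the carbon bearing the trichloromethyl group. C8-C5 rises to a double bond, and C5-C1 drops to a single bond. The methoxy group stands on the ring carbon opposite the one bonded to C1, outside the ring of reacting atoms, and the three chlorines stand on the carbon next to C6.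

At B3LYP-D3(BJ)/def2-SVP in the gas phase: electronic energies, counted from the minimum at the reactant end of the path; a bond's progress is the share made of its change in Wiberg bond order between the path's two ends. 27.9 kcal/mol up to the saddle point, -12.8 kcal/mol from end to end of the path. The saddle point has N7-C1 at 2.30 Å (bond order 0.24) and O9-C8 at 2.10 Å (bond order 0.28). There the two forming and breaking bonds have come 47% of their way on the mean; in its class, 90 steps computed alike, the median is 45% and eight of ten lie between 43% and 48%: this step lies at the upper edge of that span. Of these steps the half with a reaction energy of -19.1 kcal/mol or under has its saddle points at a median of 45%, the other half at 46%: in this class the two halves do not part clearly; this step is of the less downhill half. Three classes, computed alike and ordered by their median reaction energies, each with that median and, behind it, the median of how far the bonds have come at its saddle points: a 1,3-dipolar cycloaddition of a nitrile sulfide to an alkyne, 205 steps: -75.4 kcal/mol, 18%; this step's class, 90 steps: -19.1 kcal/mol, 45%; a 1,3-dipolar cycloaddition of nitrous oxide to an alkene, 71 steps: +0.9 kcal/mol, 42%. Of every 100 steps of this step's class 0 have the bond in N7-C1's place further along at the saddle point, 92 the one in O9-C8's place, and in 8 the two are level or no call can be made; in this step O9-C8 is the further along. At the more reliable ωB97M-V/def2-TZVP the median reaction energy for the 1,3-dipolar cycloaddition of nitrous oxide to an alkene would be about -5 kcal/mol in place of +0.9 kcal/mol, so over half of the steps counted for it are downhill, not uphill.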